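On seeing the structures, the forecaster thought at once of a ring closure at the two ends of a charged chain. Let me take you through that reasoning and then through what the calculation says about it.

Look at the reactant, `C/[CH:8]=[CH:4]\[N:1]=[NH+:5]/[CH-:9]C`. C9 carries a formal negative charge and is bonded to N5, which carries the formal positive charge and a hydrogen. N5 is doubly bonded to N1, N1 is singly bonded to C4, and C4 is doubly bonded to C8. C8 and C9 each bear a methyl group. The product is `C[CH:8]1[CH:4]=[N:1][NH:5][CH:9]1C`, a five-membered ring without formal charges. What has to happen? The ends of the chain must meet, so the bond C9-C8 forms. In the drawing C8-C4 and N1-N5 drop to single bonds, and C4-N1 rises to a double bond.

How did the forecaster get from there to a barrier? The forecaster reasoned that a separated pair of charges would be costly without a surrounding medium. It reasoned that closing the ring would quench both charges and would put a strong sigma bond in their place. The forecaster concluded that the step should be strongly downhill. The methyl groups were thought to be spectators that would leave the electronic nature of the step unchanged. The forecaster argued, mistakenly, that the cis arrangement across C8-C4 would already keep the two ends close to each other; that arrangement only puts the methyl group of C8 on the same side as N1. Because of the driving force and this supposed closeness, the forecaster expected an early transition state with the new bond still long. For a closure of this kind the forecaster expected the climb to be low.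

Now to the computed path. You need one convention for the bonds: charges are IAO charges and bond orders are Wiberg bond orders in the IAO basis, at B3LYP-D3(BJ)/def2-SVP. Where do the two ends stand at the saddle point? The optimised structure has C9-C8 at 2.81 Å at the transition state. The forecast of 2.30 Å for C9-C8 is 0.51 Å shorter than the calculated value. For the end of the journey, the ring shows C9-C8 at 1.55 Å at the product end of the path.

How far has the bonding come at that distance? The analysis assigns a bond order of 0.33 for C9-C8 at the transition state, and C9-C8 stands at 26% of its change in bond order. The other bonds of the chain can be read at the same point: you find a bond order of 1.33 for C9-N5, then a bond order of 1.47 for C8-C4 and a bond order of 1.47 for C4-N1. As for the course of these changes, along the path the bonds change in one stage. The saddle point itself has a single imaginary frequency of 309i cm-1. On the position of this point along the path, the blind forecast that the transition state would be early holds: the saddle point is early.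

That leaves the energies, and they need their convention too: barriers are counted from the minimum at the reactant end of the path; unless something else is named they are given in electronic energy, in the gas phase, at M06-2X/def2-TZVP//B3LYP-D3(BJ)/def2-SVP. What does the closure release? In the calculation the step comes with a -40.2 kcal/mol reaction energy in electronic energy between the minima at the two ends of the path at M06-2X/def2-TZVP//B3LYP-D3(BJ)/def2-SVP in the gas phase. And how high is the climb? At the geometry level you get a 30.3 kcal/mol barrier in electronic energy above the minimum at the reactant end of the path at B3LYP-D3(BJ)/def2-SVP in the gas phase. A second functional on the same structures yields a 32.5 kcal/mol barrier in electronic energy above the minimum at the reactant end of the path at ωB97M-V/def2-TZVP//B3LYP-D3(BJ)/def2-SVP in the gas phase. The value to carry away from this case is a 33.4 kcal/mol barrier in electronic energy above the minimum at the reactant end of the path at M06-2X/def2-TZVP//B3LYP-D3(BJ)/def2-SVP in the gas phase. Set against it, the blind forecast of 9.0 kcal/mol for the barrier in electronic energy above the minimum at the reactant end of the path at M06-2X/def2-TZVP//B3LYP-D3(BJ)/def2-SVP in the gas phase lies 24.4 kcal/mol under the calculated value.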